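Every bond in these drawings stays in place through the step, every ring stays intact, and the start and the end connect the same atoms to the same atoms. Only the arrangement about one axis in each molecule differs. On the board we put `C(N1CCc2c(C1)s[c:5](c2C(N)=O)[NH:2][C:1](=[O:8])[C@H:3]1[NH:6]CC[CH2:4]1)C`, case A, and beside it `[CH:11]1CN(c2ncccc2C(F)(F)F)CC[C:9]=1[C:13]([NH:14][c:12]1ccc(C(F)(F)F)nc1)=[O:15]`, case B.

The step, each time, is a rotation about the bond from carbon to nitrogen in an N-aryl amide. At each axis we see the same set of neighbours: a carbonyl carbon with its oxygen and one further carbon, and a nitrogen with one hydrogen and one aromatic ring carbon. The neighbours themselves differ. In case A, C5 belongs to a thiophene ring fused to a ring with an ethyl-bearing nitrogen, and the thiophene carbon next to C5 carries a primary amide. C1 bonds to C3, a saturated carbon of a pyrrolidine ring, and C3 is bonded to N6, which holds a hydrogen. In case B, C12 belongs to a pyridine ring carrying a trifluoromethyl group, and C13 bonds to C9, an alkene carbon joined to C11 inside a tetrahydropyridine ring. C9 has carbons alone as neighbours.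

Behind both energies and geometries stands a neural network potential, OrbMol v2. We take case A first and follow the atoms at the axis. The side of O8 of case A is held by C5 at the start and by H2 at the end. Two torsions track that exchange. At the start the torsion angle O8-C1-N2-H2 of case A is about 180°, at the saddle point 108°, at the end about 15°. The torsion O8-C1-N2-C5 of case A moves from about 0° through -113° at the transition state to about 175°. At the saddle point C5 and H2 of case A straddle the carbonyl plane and lean away from O8. What happens to the axis itself on the way over? C1-N2 of case A is 1.36 Å at the start, 1.44 Å at the transition state and 1.38 Å at the end. The sum of the three bond angles at N2 of case A reads about 350° at the saddle, against 360° at the start and 358° at the end. At the saddle point C1-O8 of case A comes to 1.20 Å; it is 1.22 Å at the start and 1.21 Å at the end. We also watch the amide hydrogen: does H2 keep its contact with N6? The distance H2···N6 of case A is 2.2 Å at the start, 2.8 Å at the transition state and 3.8 Å at the end. The group joined through C5-N2 of case A turns as well, and the group joined through C1-C3 of case A turns as well. The dihedral angle N2-C1-C3-C4 of case A reads -173° at the transition state, against about 110° at the start and about 180° at the end.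

Now we put energies on these three geometries. Gas-phase electronic energy is meant, measured from the starting form. We read a 21.2 kcal/mol barrier for case A, and we pair it with a return barrier of case A of 10.8 kcal/mol. A single starting conformer stands behind each barrier. The end of case A lies 10.4 kcal/mol above the start. The potential imitates ωB97M-V with def2-TZVPD.

We run the same reading on case B, along C13-N14. C12 and H14 of case B trade places: C12 is on the side of O15 at the start, H14 at the end. The torsion angle O15-C13-N14-H14 of case B moves from about 175° through 71° in the transition state to about 10°. The torsion angle O15-C13-N14-C12 of case B reads -63° at the saddle, against about 0° at the start and about -160° at the end. At the saddle point both groups on N14 of case B lean toward O15, one on each face of the carbonyl plane. Does this axis answer the same way? C13-N14 of case B reads 1.45 Å in the transition state, against 1.38 Å at the start and 1.38 Å at the end. At the saddle point the total of the bond angles around N14 of case B comes to about 345°; it is 360° at the start and 359° at the end. C13-O15 of case B is 1.21 Å at the start, 1.20 Å in the transition structure and 1.21 Å at the end. A turn about C13-C9 of case B comes with the motion. At the start the tilt about C13-C9, counted from flat, of case B is about 10°, at the transition state about 5°, at the end about 45°. On the energy scale we mark a saddle point 15.7 kcal/mol above the start for case B, and we add a barrier of 10.4 kcal/mol for the way back of case B. The end of case B lies 5.3 kcal/mol above the start.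

A single saddle point was computed per molecule, and others may exist. Now we set the two side by side: which amide asks for the higher climb? Case A has the higher barrier, 5.5 kcal/mol above that of case B. We keep the drawings in view as we read that gap: thiophene faces pyridine, and pyrrolidine faces tetrahydropyridine. These molecules differ in more than the groups beside the axis.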